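Every bond stays in place on both sides of this step, and both ends carry one drawing. The nitro group, the amide arm and the fluorophenyl ring ride along untouched. Here is the molecule: `c1c2c([n:9]([c:8]([n:5]2)-[c:6]2[cH:1]cc(NC(=O)/C=C/c3ccc(F)cc3)c[c:7]2[O:3]C)[OH:2])cc(c1)[N+]([O-])=O` The moving part is C6-C8. It joins the methoxy-bearing ring to C8, which sits between N5 and N9. What happens here is the passage of two linked aromatic rings through a common plane. I hold each ring as a rigid plate and spin one against the other. Then I read the neighbours. Of the four atoms beside the axis, C7 bears a methoxy group, C1 bears a hydrogen, N9 bears a hydroxy group and N5 is bare. Going through the plane brings C7 past N5 and C1 past N9. A neural network potential named OrbMol v2 supplied both geometries and energies.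

The forecaster, working from the drawing alone, saw an electron-rich methoxy ring joined to an electron-poor, nitro-bearing heterocycle, and reasoned that this push and pull favoured a flat form and gave the central bond some double-bond strength. Contacts stood against that. The main one, in the forecaster's view, was H1 pressing on O2, a real but modest contact, softened by a weak attraction and by a hydroxy group being smaller than an alkyl group. The other was the repulsion between the lone pairs of O3 and N5, forced together in the flat form and only partly relieved by splaying of the angles. With nothing larger than hydrogen beside the hydroxy group, the forecaster ruled out a turn toward perpendicular and settled on a moderate twist that eased each contact and kept much of the overlap. The hydroxy hydrogen might also lean toward the face of the aryl ring, a small gain lost in the flat form. Passing through the plane was judged cheap, as the gain in conjugation offset much of the strain.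

Now I open the calculation and read the geometry. The twist about C6-C8 reads 5° at the saddle point, against about 55° at the start and about 55° at the end. The guess for the twist at the start, 38°, lay about 17° too narrow. At the transition state the torsion C7-C6-C8-N9 comes to -176°. C6-C8 stays at 1.47 Å throughout. I check the contacts next. Where C7 passes N5, the nearest approach is O3···N5 at 2.64 Å. Where C1 passes N9, the nearest approach is H1···O2 at 2.15 Å. At the saddle point the angle C1-C6-C8 comes to 122°; it is 120° at the start and 120° at the end. The potential was fitted to ωB97M-V with def2-TZVPD. I turn to the energies. Energies are gas-phase electronic energy, measured from the starting minimum. The path climbs to a saddle point 5.9 kcal/mol above the start. The barrier rests on a single initial conformer. The guess of 3.0 kcal/mol for the barrier ended up 2.9 kcal/mol too low. The second minimum sits 1.5 kcal/mol above the first. From the end I face a barrier of 4.4 kcal/mol for the way back. A second flat form, C7 beside N9, was left out.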